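In the reaction `C[C:8]1=[CH:9][CH:2]=[CH:4][CH2:5][S:7](=O)(=O)[CH2:10]1>>C[C:8](/[CH:9]=[CH:2]\[CH:4]=[CH2:5])=[CH2:10].O=[S:7]=O`, the sulfonyl sulfur S7 bears two oxygen atoms and is bonded to two methylene carbons, C5 and C10. The step drawn here, read from left to right, is a cheletropic loss of sulfur dioxide from a 2,7-dihydrothiepine 1,1-dioxide to a hexa-1,3,5-triene whose middle double bond is cis along the chain. The reactant is a seven-membered ring of C8, C9, C2, C4, C5, S7 and C10, with a methyl group on C8. C10 lies between S7 and C8, and C8 is double-bonded to C9. C5 lies between S7 and C4, and C4 is double-bonded to C2. C9, C2 and C4 each carry one hydrogen, and C9 and C2 are joined by a single bond. One product is sulfur dioxide, built around S7. The other is an open chain of six carbons, running C10, C8, C9, C2, C4, C5, with the methyl group on C8 and methylene ends at C5 and C10. C5-S7 breaks, and C10-S7 breaks. C8-C10 rises to a double bond, C2-C9 rises to a double bond, and C5-C4 rises to a double bond. C9-C8 drops to a single bond, and C4-C2 drops to a single bond. As its zero a barrier has the reactant at its lowest located minimum; one level serves throughout, B3LYP-D3(BJ)/def2-SVP, and the energies are electronic; the structures are the gas-phase ones throughout, and a solvent model is laid on them in single-point calculations. The barrier of this step is 20.0 kcal/mol in the gas phase, 20.5 kcal/mol in a conductor-like polarizable continuum model of toluene; the shift with the change of medium is +0.5 kcal/mol. Among the steps counted for the class, 137 in all, the barrier shifts by a median of +0.6 kcal/mol, in eight of ten steps by +0.1 kcal/mol to +0.8 kcal/mol; this step, itself counted, lies within that span. As for a further step of this class, the class's rule gives that step's barrier in the conductor-like model of toluene as the one in the gas phase plus 0.6 kcal/mol, plus or minus 0.5 kcal/mol (so far does the span reach from its median); what the margin covers is the shift's spread among the counted steps, not a model's error; more than half of the median shift is margin here (0.5 kcal/mol of 0.6 kcal/mol): the direction carries to a further step, the size much less so. This step's barrier by the rule is 20.0 kcal/mol plus 0.6 kcal/mol, which is 20.6 kcal/mol; the calculation in the conductor-like model of toluene gives 20.5 kcal/mol, and that leaves 0.1 kcal/mol, inside the margin; with nothing added the gap would be 0.5 kcal/mol. On the same geometries the more reliable ωB97M-V/def2-TZVP gives this step a gas-phase barrier of 37.4 kcal/mol.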